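`CC(=O)O[C:6]1=[C:2](C)[CH2:9][O:3][C:1](=O)[CH2:4]1>>CC(=O)O[C:6]([C:2](C)=[CH2:9])=[CH2:4].O=[C:1]=[O:3]`

`CCOC(=O)[C:6]1=[C:2](C)[CH2:9][O:3][C:1](=O)[CH2:4]1>>CCOC(=O)[C:6]([C:2](C)=[CH2:9])=[CH2:4].O=[C:1]=[O:3]`

As drawn, from left to right, either reaction is a retro-hetero-Diels-Alder loss of carbon dioxide from a 3,6-dihydro-2-pyranone to a diene.

The acetoxy member and the ethoxycarbonyl member share one ring: a six-membered cyclic ester with a methyl group on its ring double bond. Going round that ring, the carbonyl carbon C1 is joined to the ring oxygen O3 and to the methylene carbon C4. O3 is joined to the methylene carbon C9, C9 to the methyl-bearing C2, C2 by the double bond to C6, and C6 back to C4. In both reactions two bonds break, C4-C1 and C9-O3, and the ring comes apart into two molecules. C1 departs with O3 and its carbonyl oxygen as carbon dioxide, and O3-C1 rises to a double bond. The other four ring carbons remain as a chain: C4-C6 rises to a double bond, C2-C9 rises to a double bond, and C6-C2 drops to a single bond. The one group that differs stands on C6: an acetoxy group, bound through oxygen, in the acetoxy member, and an ethoxycarbonyl group, bound through its carbonyl carbon, in the ethoxycarbonyl member. C6 stands in neither breaking bond and sits right next to C4, the atom that gives up C1. The group stays on C6 in the diene product.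

Both kinds of energy rest on the geometries computed at B3LYP-D3(BJ)/def2-SVP, and the harmonic frequencies are computed there too; the two barriers have the same kind of zero: the reactant at its lowest located minimum; the numbers compared are barriers at B3LYP-D3(BJ)/def2-SVP in the gas phase; a gap is called only where it is larger than 1.0 kcal/mol; the free energies are for 298.15 K, each molecule taken as an ideal gas at 1 atm.

The barriers in electronic energy are 39.4 kcal/mol for the acetoxy member and 44.7 kcal/mol for the ethoxycarbonyl member: the acetoxy member has the lower barrier, by 5.3 kcal/mol.

In free energy the calculation gives 37.3 kcal/mol for the acetoxy member and 42.8 kcal/mol for the ethoxycarbonyl member; the acetoxy member's is the lower by 5.5 kcal/mol.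

The change from electronic energy to free energy moves the acetoxy member's barrier by -2.1 kcal/mol and the ethoxycarbonyl member's by -1.9 kcal/mol; the gap between the two, counted as the ethoxycarbonyl member's barrier less the acetoxy member's, changes from +5.3 kcal/mol to +5.5 kcal/mol, by 0.2 kcal/mol.

Taking the counted pairs of the class together, 387 pairs of 306 reactions, the sizes of the moves have these medians: 2.1 kcal/mol for a barrier, 0.5 kcal/mol for a gap; for eight of ten gaps the move is 1.1 kcal/mol or less; where the gap is called in electronic energy, in 267 pairs, the order holds in free energy in 242, turns in 1 and is too close to call in 24; the count takes in this pair too.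

As for a further pair of this class, what the gap is in electronic energy serves as the estimate in free energy, and eight of ten stay within 1.1 kcal/mol of that; a single barrier is another matter: its median move, 2.1 kcal/mol, is at least twice the gap's, 0.5 kcal/mol; these numbers leave aside how near the harmonic treatment comes to the truth.

Worked on this pair: a move of 0.2 kcal/mol, within the allowance of 1.1 kcal/mol; the acetoxy member has the lower barrier in electronic energy and in free energy alike: the order holds.

How often such an estimate holds was counted on some computed cases of the class; for further cases it may hold less often.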